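Could you take me through this reaction, bond by bond, along its path: `CC/[CH:1]=[N+:5](/C)[O-:7].C[Se][CH:3]=[CH2:6]>>CC[C@H:1]1[N:5](C)[O:7][CH2:6][C@@H:3]1[Se]C`?

Gladly; begin with what the drawing shows. In `CC/[CH:1]=[N+:5](/C)[O-:7]`, C1 carries an ethyl group and one hydrogen and is double-bonded to N5. N5 carries a methyl group and the formal positive charge, and it is joined to O7, which carries the formal negative charge. In `C[Se][CH:3]=[CH2:6]`, C3 carries a methylseleno group and one hydrogen and is double-bonded to C6, a methylene end. The step drawn here, read from left to right, is a 1,3-dipolar cycloaddition of a nitrone to an alkene.

Now compare the two sides. In `CC[C@H:1]1[N:5](C)[O:7][CH2:6][C@@H:3]1[Se]C`, C1 is joined to C3 and O7 is joined to C6, so C1-C3 forms and O7-C6 forms, and a ring of five atoms closes: C1, N5, O7, C6 and C3. The ethyl group stays on C1, the methyl group on N5 and the methylseleno group on C3. C1-N5 drops to a single bond, and C3-C6 drops to a single bond. The path we follow runs through an endo transition state, with the methylseleno group as the reference group on the alkene.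

Two conventions come next. For all that comes, here the level is B3LYP-D3(BJ)/def2-SVP in the gas phase, energies are told in electronic energy and a barrier is measured from the complex of the two partners, save where something else is named. As for how far a bond has changed, the bond orders are of Wiberg's kind, in the IAO basis.

Several things are open, and we take them in turn. Where on the path does the transition state lie? The transition state lies at 54% of the stretch of the path in which the bonds change. Stay with C1 and C3, and with O7 and C6, at that point: 54% of the way along the stretch of the path in which the bonds change, the electronic energy at B3LYP-D3(BJ)/def2-SVP in the gas phase lies 16.0 kcal/mol above the complex of the two partners; C1-C3 measures 2.18 Å (bond order 0.39), O7-C6 measures 2.07 Å (0.39). The saddle point there carries a 16.0 kcal/mol barrier at B3LYP-D3(BJ)/def2-SVP in the gas phase, in electronic energy, above the complex of the two partners. Alongside it the calculation places an 18.2 kcal/mol barrier at ωB97M-V/def2-TZVP//B3LYP-D3(BJ)/def2-SVP in the gas phase, in electronic energy, above the complex of the two partners.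

How far have the two forming bonds come at this point? At the transition state the two forming bonds stand, on average, at 40% of their change in bond order; under 40% counts as early and over 60% as late, so it is central; the per cent of the stretch measures something else, the place on the way. Which of C1-C3 and O7-C6 has come further there? C1-C3 and O7-C6 are about equally far along at the transition state. Do the two bonds change together along the path, or one after the other? Along the path C1-C3 and O7-C6 change together. Bond by bond, C1-C3 has made half of its change by 60% of the stretch of the path in which the bonds change, and O7-C6 has made half of its change by 61% of that stretch. The path runs in one stage.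

Now look again at C1-C3 and O7-C6: 96% of the way along the stretch of the path in which the bonds change, the electronic energy at B3LYP-D3(BJ)/def2-SVP in the gas phase lies 10.7 kcal/mol below the complex of the two partners; C1-C3 measures 1.67 Å (bond order 0.91), O7-C6 measures 1.57 Å (0.88). The path goes on beyond the point at 96% of that stretch: the energy there is still 9.6 kcal/mol above the minimum at the product end of the path. The calculation gives a reaction energy of -20.3 kcal/mol at B3LYP-D3(BJ)/def2-SVP in the gas phase, in electronic energy, between the minima at the two ends of the path.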